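In `CC(C)(C1CCC1)[C:3]#[CH:5].C[S:7][OH:2]>>CC(C)(C1CCC1)[C:3](=[CH2:5])[S@:7](C)=[O:2]`, two bonds have to form, C5-H2 and C3-S7, and one has to break, O2-H2. H2 moves from O2 to the terminal alkyne carbon C5, while S7 attaches to the inner carbon C3 and keeps O2 as its oxygen. The alkyne `C#CC(C)(C)C1CCC1` bears a quaternary carbon with two methyl groups and a four-membered ring, and the sulfenic acid `CSO` carries a methyl group on sulfur. The product is `C=C([S@](C)=O)C(C)(C)C1CCC1`. The step drawn here, read from left to right, is a syn addition of a sulfenic acid to an alkyne over five centres, giving the vinyl sulfoxide.

One saddle point lies between these two ends. What number belongs to its barrier, in which kind of energy, and counted from where? Unless something else is named, an energy here is an electronic energy at ωB97M-V/def2-TZVP on geometries from B3LYP-D3(BJ)/def2-SVP in the gas phase and a barrier is counted from the separated molecules. On this convention the calculation gives a 14.6 kcal/mol barrier at ωB97M-V/def2-TZVP//B3LYP-D3(BJ)/def2-SVP in the gas phase, in electronic energy, above the separated molecules.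

How does that value move from one kind of energy to the next? Zero-point energy is the vibrational energy that a molecule keeps even at absolute zero. With this term included, the saddle point stands at a 13.4 kcal/mol barrier at ωB97M-V/def2-TZVP//B3LYP-D3(BJ)/def2-SVP in the gas phase, in electronic energy with zero-point energy, above the separated molecules. Next comes a 12.5 kcal/mol barrier at ωB97M-V/def2-TZVP//B3LYP-D3(BJ)/def2-SVP in the gas phase, in enthalpy, above the separated molecules. The first free-energy value is a 26.5 kcal/mol barrier at ωB97M-V/def2-TZVP//B3LYP-D3(BJ)/def2-SVP in the gas phase, in free energy (harmonic, 1 atm), above the separated molecules. Going from electronic energy to free energy (harmonic, 1 atm) at B3LYP-D3(BJ)/def2-SVP in the gas phase raises the barrier, counted from the separated molecules, by 11.9 kcal/mol. Treating the low modes after Grimme gives a 26.9 kcal/mol barrier at ωB97M-V/def2-TZVP//B3LYP-D3(BJ)/def2-SVP in the gas phase, in free energy (low modes after Grimme, 1 atm), above the separated molecules. The standard state is the remaining choice, and with it the calculation yields a 24.6 kcal/mol barrier at ωB97M-V/def2-TZVP//B3LYP-D3(BJ)/def2-SVP in the gas phase, in free energy (harmonic, 1 M), above the separated molecules. The same choice with the Grimme treatment brings a 25.0 kcal/mol barrier at ωB97M-V/def2-TZVP//B3LYP-D3(BJ)/def2-SVP in the gas phase, in free energy (low modes after Grimme, 1 M), above the separated molecules.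

From where is the climb counted? The two molecules can be taken as separate, or as the complex that they form on the way to the saddle point. Counted from the complex of the two partners the barrier in electronic energy at B3LYP-D3(BJ)/def2-SVP in the gas phase is 8.4 kcal/mol higher than counted from the separated molecules. One caution: in a basis of this size each partner borrows the other's basis functions once the two are close, which lowers the complex and the transition state by a few kcal/mol against the separated molecules (basis-set superposition). Taken from the complex, the saddle point stands at a 19.4 kcal/mol barrier at ωB97M-V/def2-TZVP//B3LYP-D3(BJ)/def2-SVP in the gas phase, in electronic energy, above the complex of the two partners. Turning to free energy, this zero brings an 18.5 kcal/mol barrier at ωB97M-V/def2-TZVP//B3LYP-D3(BJ)/def2-SVP in the gas phase, in free energy (low modes after Grimme, 1 M), above the complex of the two partners.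

Where does the step lead? The step has a reaction energy of -14.1 kcal/mol at B3LYP-D3(BJ)/def2-SVP in the gas phase, in electronic energy, between the minima at the two ends of the path. It also has a reaction energy of -21.7 kcal/mol at ωB97M-V/def2-TZVP//B3LYP-D3(BJ)/def2-SVP in the gas phase, in electronic energy, between the minima at the two ends of the path.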